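In `c1ccc(-[c:3]2nc[cH:7][n:5][n:2]2)cc1.c1csc([C:1]#[CH:6])c1>>c1ccc(-[c:3]2nc[cH:7][cH:6][c:1]2-c2cccs2)cc1.[N:5]#[N:2]`, a phenyl group sits on C3 of a six-membered ring that holds three nitrogen atoms. N2 is one ring neighbour of C3. C7 carries a hydrogen and is bonded to N5, and N5 is bonded to N2. In the alkyne `[CH:6]#[C:1]c1cccs1`, a thiophene ring stands on C1 and a hydrogen on C6. Two bonds must form, C3-C1 and C7-C6, and these bridge the ring between C3 and C7 with the two alkyne carbons. Two bonds must break, C3-N2 and N5-C7, and N2 and N5 leave bonded to each other as `N#N`. What remains is a new six-membered ring with one nitrogen atom, `c1ccc(-[c:3]2nc[cH:7][cH:6][c:1]2-c2cccs2)cc1`, in which the phenyl group on C3 and the thiophene ring on C1 are neighbours. The step drawn here, read from left to right, is a Diels-Alder reaction of a triazine or pyridazine with an alkyne in which dinitrogen leaves in the same kinetic step. From the saddle point the path followed at this level leads down to the aromatic ring and N2 and passes the bicyclic adduct's geometry without stopping at a minimum.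

The saddle point and the minima on both sides were optimised at B3LYP-D3(BJ)/def2-SVP, and every other level named below is a single point on those geometries. What does each of these levels do to the barrier, and how high is the barrier at each one? In this text, barriers are counted from the separated molecules; unless something else is named they are given in electronic energy, in the gas phase, at B3LYP-D3(BJ)/def2-SVP. Two single-point levels share one functional and differ in basis set, and they come first. In electronic energy in the gas phase, the change from B3LYP-D3(BJ)/def2-SVP to M06-2X/6-311+G(d,p)//B3LYP-D3(BJ)/def2-SVP raises the barrier, counted from the separated molecules, by 6.4 kcal/mol. With the other basis set on that same functional, in electronic energy in the gas phase, the change from B3LYP-D3(BJ)/def2-SVP to M06-2X/6-31G(d)//B3LYP-D3(BJ)/def2-SVP raises the barrier, counted from the separated molecules, by 5.9 kcal/mol. Two further levels share a second functional and again differ in basis set. In electronic energy in the gas phase, the change from B3LYP-D3(BJ)/def2-SVP to PBE0-D3(BJ)/def2-SVP//B3LYP-D3(BJ)/def2-SVP lowers the barrier, counted from the separated molecules, by 1.9 kcal/mol. With the other basis set on this second functional, in electronic energy in the gas phase, the change from B3LYP-D3(BJ)/def2-SVP to PBE0-D3(BJ)/def2-TZVP//B3LYP-D3(BJ)/def2-SVP raises the barrier, counted from the separated molecules, by 1.4 kcal/mol. The barriers themselves can now be set down in the same order of levels. On the geometries optimised at B3LYP-D3(BJ)/def2-SVP, the saddle point's and those of the minima on both sides, the barrier in electronic energy above the separated molecules in the gas phase comes to 13.9 kcal/mol at B3LYP-D3(BJ)/def2-SVP, 20.3 kcal/mol at M06-2X/6-311+G(d,p), 19.8 kcal/mol at M06-2X/6-31G(d), 12.0 kcal/mol at PBE0-D3(BJ)/def2-SVP and 15.3 kcal/mol at PBE0-D3(BJ)/def2-TZVP.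

What separates the two sides of the drawn equation? The level of the geometries has a -92.9 kcal/mol reaction energy in electronic energy between the separate, relaxed molecules of the two sides at B3LYP-D3(BJ)/def2-SVP in the gas phase. The first pair of single-point levels gives a -95.7 kcal/mol reaction energy in electronic energy between the separate, relaxed molecules of the two sides at M06-2X/6-311+G(d,p)//B3LYP-D3(BJ)/def2-SVP in the gas phase and a -95.1 kcal/mol reaction energy in electronic energy between the separate, relaxed molecules of the two sides at M06-2X/6-31G(d)//B3LYP-D3(BJ)/def2-SVP in the gas phase. The second pair gives a -94.7 kcal/mol reaction energy in electronic energy between the separate, relaxed molecules of the two sides at PBE0-D3(BJ)/def2-SVP//B3LYP-D3(BJ)/def2-SVP in the gas phase and a -94.0 kcal/mol reaction energy in electronic energy between the separate, relaxed molecules of the two sides at PBE0-D3(BJ)/def2-TZVP//B3LYP-D3(BJ)/def2-SVP in the gas phase.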